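Six atoms make up the ring in which the bonds change, and in the starting ether `[CH2:4]=[CH:6][O:3][CH2:5]/[CH:8]=[CH:2]/Br` they lie in one open chain, in the order C4, C6, O3, C5, C8, C2. C4 is a methylene end, double-bonded to C6. C6 carries one hydrogen and is bonded to O3, the ether oxygen. The other bond of O3 runs to C5, a methylene carbon. C5 is bonded to C8, and C8 is double-bonded to C2. C8 and C2 carry one hydrogen each. The one substituent in the molecule is the bromine, and it is bonded to C2, the end atom of the chain. Across the C8-C2 double bond, the bromine and C5 are drawn on opposite sides. C6 and C8 carry no substituent, and neither does C5 or C4. The two ends of the chain, C4 and C2, are the atoms that meet to close the ring. In this step, C4-C2 forms, O3-C5 breaks, C6-O3 rises to a double bond, C5-C8 rises to a double bond, C4-C6 drops to a single bond and C8-C2 drops to a single bond. With its labels, the whole reaction reads `Br/[CH:2]=[CH:8]/[CH2:5][O:3][CH:6]=[CH2:4]>>Br[C@H:2]([CH2:4][CH:6]=[O:3])[CH:8]=[CH2:5]`. The product `[CH2:5]=[CH:8][C@H:2](Br)[CH2:4][CH:6]=[O:3]` is an open-chain aldehyde with a terminal alkene at its other end. C6 is the aldehyde carbon, still with its hydrogen, and O3 is its carbonyl oxygen. C4 is a methylene group between C6 and C2. The bromine is still on C2, which also keeps its hydrogen and is now bonded to both C4 and C8. That makes C2 a stereocentre, drawn as one configuration. C8 keeps its hydrogen, and C5 is the methylene end of the alkene. 54 reactions that we have computed ourselves make up a card of this reaction's class: each, as drawn, a Claisen-type [3,3]-sigmatropic rearrangement of an allyl vinyl or allyl aryl ether, sulfide or amine, each with a path that joins its two ends; all of them are computed here along the path that passes through a boat-shaped saddle point, start from a 6-substituted allyl vinyl ether, and vary in the (E) group on the end carbon of the allyl part. A barrier counts from the minimum at the reactant end of the path; all energies are electronic, at ωB97M-V/def2-TZVP//B3LYP-D3(BJ)/def2-SVP in the gas phase. The card's median barrier is 37.1 kcal/mol, and eight of ten of its barriers lie between 35.6 kcal/mol and 38.0 kcal/mol. How far such an estimate carries, the members show: left out in turn and given the median of the others, they are missed by 0.7 kcal/mol on the mean; for 93% of them the estimate lies within two kcal/mol. For this reaction the estimate, the median of the other members, is 37.1 kcal/mol. Its calculated barrier is 38.2 kcal/mol. Against the card's middle eight tenths this barrier lies over the span's upper end. The estimate came out 1.1 kcal/mol too low, a miss about as large as the card's mean error of 0.7 kcal/mol. At the saddle point, for C4-C2 eight of ten of the card's reactions have 2.40 Å to 2.48 Å, the card estimates 2.45 Å, and the calculation gives 2.40 Å; for O3-C5 eight of ten of the card's reactions have 1.98 Å to 2.08 Å, the card estimates 2.03 Å, and the calculation gives 2.00 Å. As judged by how far its bonds have changed, the saddle point is central.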